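Start with the groups you can read off this drawing: `[H]/N=[C:5](\C)[N:9](N)/[CH:7]=[N:6]/C>>[H]/N=[C:5](\C)[N:6](C)/[CH:7]=[N:9]/N`. A carbon-nitrogen bond forms, a carbon-nitrogen bond breaks, a carbon-nitrogen single bond becomes a double bond and a carbon-nitrogen double bond becomes a single bond: this pattern the step shares with the other members of its class, steps that start from one molecule, all from a public data set, all recomputed at one level. In the steps of one class the same bonds change and the same ones share an atom; the members have at most 9 non-hydrogen atoms. What sits at C5 in the reactant? You find a methyl group, a nitrogen that carries one hydrogen and is joined to C5 by a double bond, and the single bond to N9. The molecule is an open chain with N9 as its branch point: besides C5, this nitrogen bears an amino group and C7. And what lies beyond C7? This carbon carries one hydrogen and is joined by a double bond to N6, which bears a methyl group. Now look at the changes. The N9-C5 bond breaks and the new C5-N6 bond forms. C7 stands between the two nitrogens: N9-C7 rises to a double bond and C7-N6 drops to a single bond. What does the product carry at these atoms? N6 now bears C5, C7 and its methyl group, and N9 bears C7 and the amino group. At the saddle point, the reacting atoms C5, N9, C7 and N6 form a ring of four atoms. In this class one molecule passes through the saddle point; its barriers here are measured from the minimum at the reactant end of the path, at B3LYP-D3(BJ)/def2-SVP, gas phase, on that level's own geometries and harmonic frequencies. To the electronic barrier is added the change in zero-point energy, the energy that a molecule's vibrations keep even at absolute zero. This step's barrier: 53.0 kcal/mol in electronic energy, 50.9 kcal/mol with zero-point energy; the correction is -2.1 kcal/mol. In the 76 steps counted for this class the median correction is -2.2 kcal/mol, four in five from -3.1 kcal/mol to -1.5 kcal/mol; this step's correction lies inside that range. For a further step of the class: its electronic barrier less 2.2 kcal/mol, margin 0.9 kcal/mol: enough in at least four of five counted steps. Here: 50.8 kcal/mol with the median correction, 50.9 kcal/mol by the calculation: 0.1 kcal/mol apart, inside the margin.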